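I start with what the forecaster could see: the structures, the bonds that change, the level, the medium and the question. It could see no number of the calculation. Here is the drawing: `C=[N:4][CH3:1].[H]/[N:8]=[CH:9]/O>>C=[N:4][CH:9](O)[NH:8][CH3:1]`. Partner A is `[H]/[N:8]=[CH:9]/O`, which bears N8 and C9, and partner B is `C=[N:4][CH3:1]`, which bears C1 and N4.

I read the drawing. C1 is the methyl carbon. It sits on N4 on the left and on N8 on the right. N4 keeps its double bond to the methylene end. C9 keeps its hydroxyl group. N4-C9 forms. C1-N8 forms. C1-N4 breaks. C9-N8 drops to a single bond. At the transition state the reacting atoms form a ring of four atoms: C1, N4, C9 and N8.

Now the forecaster's line. The forecaster reasoned that the methyl carbon would have to migrate through a narrow ring. It thought that C1 would be bonded to both nitrogens at once in a bent front-side geometry. It judged that arrangement to be far worse than a linear backside displacement. It reasoned that partner A would lose the conjugation of its hydroxyl oxygen with the carbon-nitrogen double bond. The forecaster expected some help from the hydroxyl group on C9 and from N8 as an acceptor for the methyl. It concluded that neither should make up for the poor overlap of the methyl transfer. The forecaster concluded that the step should be costly and guessed a figure for the barrier. It argued that bonds should break and form in one motion. It pictured the methyl shared between two nitrogens of similar basicity. It expected a roughly symmetric methyl transfer with C1-N4 clearly stretched. The forecaster expected N4-C9 to be somewhat shorter than C1-N4 yet clearly partial. It concluded that the transition state would be central.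

Now I turn to the calculation. Before any height I fix the convention: energies are given in electronic energy at ωB97M-V/def2-TZVP//B3LYP-D3(BJ)/def2-SVP in the gas phase, unless something else is named, and a barrier is counted from the complex of the two partners. The saddle point has a single imaginary frequency of 638i cm-1, and the path has a single stage.

How high is the climb? On the geometries optimised at B3LYP-D3(BJ)/def2-SVP, the saddle point's and those of the minima on both sides, the barrier in electronic energy above the complex of the two partners in the gas phase comes to 79.3 kcal/mol at B3LYP-D3(BJ)/def2-SVP, 83.8 kcal/mol at M06-2X/def2-TZVP and 82.9 kcal/mol at ωB97M-V/def2-TZVP. The blind forecast of 58.0 kcal/mol for the barrier in electronic energy above the complex of the two partners at ωB97M-V/def2-TZVP//B3LYP-D3(BJ)/def2-SVP in the gas phase lies 24.9 kcal/mol under the calculated value. Between the two ends of the path stands a -5.4 kcal/mol reaction energy in electronic energy between the minima at the two ends of the path at ωB97M-V/def2-TZVP//B3LYP-D3(BJ)/def2-SVP in the gas phase.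

What do the partners pay for the shape they take at the saddle point? The electronic distortion energy of partner A at B3LYP-D3(BJ)/def2-SVP in the gas phase, 40.6 kcal/mol, is smaller than that of partner B, 67.5 kcal/mol. Against that stands an electronic interaction energy of -33.5 kcal/mol between the two distorted partners at the transition state at B3LYP-D3(BJ)/def2-SVP in the gas phase. I check the orbitals next. The gap from the HOMO of partner A to the LUMO of partner B at B3LYP-D3(BJ)/def2-SVP, 7.4 eV, and the gap from the HOMO of partner B to the LUMO of partner A at B3LYP-D3(BJ)/def2-SVP, 7.4 eV, are about the same.

Now the bonds, one at a time. At the reactant end I find C1-N4 measuring 1.44 Å at the reactant end of the path. The saddle point has C1-N4 measuring 1.98 Å at the transition state. The forecast of 2.10 Å for C1-N4 is 0.12 Å longer than the calculated value and counts as a hit.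

I go to the bond between the two partners. The product end has N4-C9 measuring 1.45 Å at the product end of the path. The saddle point has N4-C9 measuring 1.52 Å at the transition state. The forecast of 1.95 Å for N4-C9 is 0.43 Å longer than the calculated value.

One new bond remains. The product end has C1-N8 measuring 1.46 Å at the product end of the path. The saddle point has C1-N8 measuring 2.21 Å at the transition state.

Which motion carries the imaginary mode? C1-N4 makes up 62% of the stretching of the three forming and breaking bonds in the imaginary mode. C1-N8 makes up 33% of the stretching of the three forming and breaking bonds in the imaginary mode. N4-C9 makes up 5% of the stretching of the three forming and breaking bonds in the imaginary mode.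

Next I want charges and bond orders, and I fix their meaning: the bond orders are of Wiberg's kind, in the IAO basis and the charges are IAO charges, at B3LYP-D3(BJ)/def2-SVP. Charge moves between the partners. Partner A has taken up 0.19 e of charge at the transition state, and partner B has given up 0.19 e of charge at the transition state. I look at the two nitrogens. The reactant end has N4 with a charge of -0.24 e at the reactant end of the path and N8 with a charge of -0.52 e. The saddle point has N4 with a charge of -0.15 e at the transition state and N8 with a charge of -0.60 e.

How far has each bond come? The saddle point has N4-C9 with a bond order of 0.85, C1-N8 with a bond order of 0.44 and C1-N4 with a bond order of 0.49. Beside them stands C9-N8 with a bond order of 1.14. N4-C9 has covered 86% of the way to its product bond order. C1-N8 has covered 43% of the way to its product bond order. C1-N4 has covered 53% of the way to its product bond order. The three forming and breaking bonds have made 61% of their change in bond order on average. The blind forecast that the transition state would be central does not hold: this is a late transition state.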